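Look at the sulfur of `CC[S:6]([CH2:4][CH3:5])=[N:8]C(=O)c1cc(F)cc(F)c1`, S6. What sits on it? You find two ethyl groups and a nitrogen, N8, and that nitrogen carries an acyl group: a carbonyl joined to a benzene ring with two fluorines, each meta to the carbonyl. Only one ethyl group has labels. Its methylene carbon, C4, is bonded to S6, and its methyl end, C5, has three hydrogens, one of them the named H5. Here is the whole step as drawn: `CC[S:6]([CH2:4][CH3:5])=[N:8]C(=O)c1cc(F)cc(F)c1>>[CH2:5]=[CH2:4].CC[S:6][NH:8]C(=O)c1cc(F)cc(F)c1`. As drawn, from left to right, this step is a syn elimination of a sulfilimine over five centres, the nitrogen taking the beta hydrogen, giving an alkene and a sulfenamide.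

What do you find on the right-hand side? There are two molecules. One is ethene, `[CH2:5]=[CH2:4]`, built from C4 and C5. The other is the sulfenamide `CC[S:6][NH:8]C(=O)c1cc(F)cc(F)c1`, in which S6 bears the unlabelled ethyl group and N8, while N8 bears the acyl group and the former H5. Which bond is new? H5-N8 forms. Which bonds are gone? H5-C5 breaks, and C4-S6 breaks. H5 passes from C5 to N8. C5-C4 rises to a double bond in ethene. The sulfur-nitrogen bond is drawn double in the reactant and single in the sulfenamide. Now count neighbours. S6 has three in the reactant and two in the sulfenamide, and N8 has two in the reactant and three in the sulfenamide.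

By reaction energy is meant the difference between the separate, relaxed molecules of the two sides; the comparison is of electronic energies in the gas phase; one set of geometries, optimised at B3LYP-D3(BJ)/def2-SVP, serves both levels. At M06-2X/def2-TZVP this step's reaction energy is 6.3 kcal/mol; at ωB97M-V/def2-TZVP it is 7.3 kcal/mol, a shift of +1.0 kcal/mol. Within the class, over 95 counted steps, the shift has a median of +1.0 kcal/mol, eight of ten from +0.6 kcal/mol to +1.4 kcal/mol; among those counted, this step lies inside that span. Given a further step of the class, the reaction energy at ωB97M-V/def2-TZVP is estimated as the one at M06-2X/def2-TZVP plus 1.0 kcal/mol, allowing 0.4 kcal/mol (how far that span reaches from its median); that margin is on the change of level alone. Worked on this step, 6.3 kcal/mol plus 1.0 kcal/mol makes 7.3 kcal/mol: the value at ωB97M-V/def2-TZVP, to the tenth; the rule aside, 1.0 kcal/mol separates the value at M06-2X/def2-TZVP from the value at ωB97M-V/def2-TZVP.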